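`COC[NH2+:7][BH3-:5].C1CC1[N:9]=[CH2:8]>>COC[NH:7][BH2:5].C1CC1[NH:9][CH3:8]`

`Brc1ccc([NH2+:7][BH3-:5])cc1.C1CC1[N:9]=[CH2:8]>>Brc1ccc([NH:7][BH2:5])cc1.C1CC1[NH:9][CH3:8]`

Read from left to right, both reactions drawn here are of one class: each is a transfer of two hydrogens from an amine borane to an imine.

A single group separates the two reactions: the substituent on N7 of the amine borane, a methoxymethyl group in the methoxymethyl member and a 4-bromophenyl group in the 4-bromophenyl member. In the methoxymethyl member, N7 is bonded to a methylene carbon that carries the ether oxygen and, through that oxygen, a methyl group. In the 4-bromophenyl member, N7 is bonded directly to a benzene ring, with the bromine on the ring carbon opposite. In both members the amine borane is drawn with a formal positive charge on N7 and a formal negative charge on boron B5, and these two atoms are bonded to each other. The partner is the same imine in both: a cyclopropyl ring stands on N9, and a methylene end, C8, is joined to N9 by a double bond. Two bonds break, H7-N7 and B5-H5, and two form, H7-N9 and H5-C8. C8-N9 drops to a single bond. The varied group stands on N7, an atom that loses a bond, and next to B5, which loses one as well. One product is a secondary amine, with the former H7 on N9 and with C8 now a methyl carbon carrying the former H5; it is the same in both members. The other is a neutral boron-nitrogen compound in which N7, still bearing the varied group, is bonded to B5.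

The kind of energy and the medium stay the same throughout: electronic energy, in the gas phase; which barrier is the lower is said only for gaps over 1.0 kcal/mol; the energies at both levels rest on the geometries optimised at B3LYP-D3(BJ)/def2-SVP; the two barriers have the same kind of zero: the separated molecules.

At M06-2X/def2-TZVP the calculation gives 13.6 kcal/mol for the methoxymethyl member and 9.3 kcal/mol for the 4-bromophenyl member; the 4-bromophenyl member's is the lower by 4.3 kcal/mol.

At ωB97M-V/def2-TZVP, the methoxymethyl member has a barrier of 15.8 kcal/mol and the 4-bromophenyl member one of 10.0 kcal/mol; the gap is 5.8 kcal/mol, and the lower barrier is the 4-bromophenyl member's.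

The methoxymethyl member's barrier moves by +2.2 kcal/mol from M06-2X/def2-TZVP to ωB97M-V/def2-TZVP, the 4-bromophenyl member's by +0.7 kcal/mol; the gap between the two, counted as the 4-bromophenyl member's barrier less the methoxymethyl member's, changes from -4.3 kcal/mol to -5.8 kcal/mol, by 1.5 kcal/mol.

Across 149 counted pairs of 123 reactions in this class, by size, the median move is 1.8 kcal/mol for a barrier and 0.3 kcal/mol for a gap, and eight gaps of ten move by 0.6 kcal/mol or less; among the 91 pairs with a called gap at M06-2X/def2-TZVP the order is the same at ωB97M-V/def2-TZVP for 81, the other way round for none and too close to call for 10; this pair is one of those counted.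

Should a further pair of this class come up, take the gap at M06-2X/def2-TZVP as the estimate of the gap at ωB97M-V/def2-TZVP, usually to within 0.6 kcal/mol; the barriers themselves move at least twice as far: 1.8 kcal/mol in the median against 0.3 kcal/mol; the 0.6 kcal/mol comes from the spread of the gaps' moves and says nothing of the error of either level.

Here the gap moves by 1.5 kcal/mol, which is beyond the allowance of 0.6 kcal/mol; the pair's order holds: the 4-bromophenyl member has the lower barrier at M06-2X/def2-TZVP and at ωB97M-V/def2-TZVP.

How often such an estimate holds was counted on some computed cases of the class; for further cases it may hold less often.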